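`CO[c:1]1[cH:2][cH:4]o[cH:5]1.COC(=O)[CH:3]=[O:9]>>COC(=O)[C@@H:3]1[C@@H:4]2O[C@@H:5]([C:1](OC)=[CH:2]2)[O:9]1`

`CO[c:1]1[cH:2][cH:4]o[cH:5]1.C[CH:3]=[O:9]>>CO[C:1]1=[CH:2][C@H:4]2O[C@@H:5]1[O:9][C@@H:3]2C`

As drawn, from left to right, either reaction is a hetero-Diels-Alder reaction of a diene with a heterodienophile.

Both reactions start from the same furan, which carries a methoxy group on C1; its ring runs through C1, C2, C4, the ring oxygen and C5. In the methoxycarbonyl member and in the methyl member alike, these four carbons make up the diene, with C4 and C5 as its ends. The partner in each case is an aldehyde, whose carbon C3 and oxygen O9 make up the heterodienophile. Two bonds form, C4-C3 and C5-O9, and no bond is drawn as breaking. C3-O9 drops to a single bond, as do C4-C2 and C1-C5, while C2-C1 rises to a double bond. The one group that is changed sits on C3, an atom that gains a bond: the aldehyde of the methoxycarbonyl member is methyl glyoxylate, with a methoxycarbonyl group on C3, and that of the methyl member is acetaldehyde, with a methyl group there. Each product is a bridged bicycle of seven ring atoms, with C4 and C5 as bridgeheads: the furan oxygen forms one bridge, C2 and C1 a second, C3 and O9 a third. C1 keeps its methoxy group, and C3 keeps the changed group.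

Both media use one set of geometries, optimised in the gas phase; the kind of energy and the level stay the same throughout: electronic energy, at B3LYP-D3(BJ)/def2-SVP; for either member a barrier is the height above the separated molecules; no lower barrier is named where the two lie within 1.0 kcal/mol. Each member's transition state is the exo one; the endo paths are not compared here.

In the gas phase one finds a barrier of 15.7 kcal/mol for the methoxycarbonyl member and of 24.2 kcal/mol for the methyl member: the methoxycarbonyl member has the lower barrier, by 8.5 kcal/mol.

In a conductor-like polarizable continuum model of toluene the calculation gives 15.2 kcal/mol for the methoxycarbonyl member and 24.6 kcal/mol for the methyl member; the methoxycarbonyl member's is the lower by 9.4 kcal/mol.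

With the change of medium the methoxycarbonyl member's barrier moves by -0.5 kcal/mol and the methyl member's by +0.4 kcal/mol: the gap (the methyl member's barrier less the methoxycarbonyl member's) goes from +8.5 kcal/mol to +9.4 kcal/mol and so moves by 0.9 kcal/mol.

Among 507 counted pairs that 515 reactions of the class form, the median size of a barrier's move is 0.5 kcal/mol, that of a gap's move 0.3 kcal/mol; 0.7 kcal/mol or less is the move of eight gaps in ten; of the 355 pairs whose gap is called in the gas phase, the order in the conductor-like model of toluene is the same in 337, the reverse in none and too close to call in 18; this pair is among those counted.

Should a further pair of this class come up, the estimate of the gap in the conductor-like model of toluene is the gap in the gas phase, to within 0.7 kcal/mol in eight cases of ten; a barrier by itself moves by 0.5 kcal/mol in the median, more than a gap (0.3 kcal/mol) but less than twice as far; these numbers leave aside how near the continuum model comes to the truth.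

For this pair the gap's move is 0.9 kcal/mol: beyond the 0.7 kcal/mol that covers eight cases of ten; and the order stands: the lower barrier is the methoxycarbonyl member's in the gas phase and in the conductor-like model of toluene.

How often such an estimate holds was counted on some computed cases of the class; for further cases it may hold less often.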